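`[CH2:9]=[N+:1]=[N-:2].C/[CH:7]=[CH:5]/C1CCCC1`

The ring to watch has five atoms: C9, N1, N2, C5 and C7. Take nothing on trust and read it off the reaction as drawn: `[CH2:9]=[N+:1]=[N-:2].C/[CH:7]=[CH:5]/C1CCCC1>>C[C@H:7]1[CH2:9][N:1]=[N:2][C@@H:5]1C1CCCC1`. The step drawn here, read from left to right, is a 1,3-dipolar cycloaddition of a diazo compound to an alkene.

On the left, C9 is a methylene end, double-bonded to N1. N1 carries the positive formal charge and N2, at the tip of the chain, the negative one. In the alkene, C7 and C5 share the double bond; C7 bears the methyl group and C5 the cyclopentyl group. On the right, C9 is joined to C7 and N2 to C5, the ring is closed and both formal charges are gone. C7 and C5 each carry a stereo mark there. Count again, then: two bonds form, C9-C7 and N2-C5. C9-N1 drops to a single bond, and so does C7-C5. N1-N2 is drawn double on both sides. That much the drawing gives; every claim from here on has to come from the calculation.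

One convention up front: unless the sentence names something else, read every energy as electronic energy at B3LYP-D3(BJ)/def2-SVP in the gas phase and every barrier as measured from the complex of the two partners. And for the bonds, the bond orders are of Wiberg's kind, in the IAO basis and the charges are IAO charges.

How far apart do C9 and C7 stand, and N2 and C5, close to the start of the stretch in which the bonds change? 4% into the stretch of the path in which the bonds change, the electronic energy at B3LYP-D3(BJ)/def2-SVP in the gas phase stands at 11.8 kcal/mol above the complex of the two partners; C9-C7 is 2.64 Å long (bond order 0.07), N2-C5 is 2.61 Å long (0.06).

The atoms of the ring have a pass to cross. How high is it? The calculation gives a barrier of 20.1 kcal/mol at B3LYP-D3(BJ)/def2-SVP in the gas phase, in electronic energy, above the complex of the two partners. Beside it stands a barrier of 22.8 kcal/mol at ωB97M-V/def2-TZVP//B3LYP-D3(BJ)/def2-SVP in the gas phase, in electronic energy, above the complex of the two partners.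

Two figures for one pass; a sceptic keeps both. Where on the way does the transition state lie? The transition state lies at 36% of the stretch of the path in which the bonds change.

And how far have the bond changes come at the transition state, which is a separate question from where it lies? Judged by how far the bond changes have come at the transition state, 33% on average (under 40% early, over 60% late), the transition state is early; the per cent of the stretch says where it lies on the way, which is another measure. Along the path the bonds change in one stage.

What stands at C9-C7 and N2-C5 at the far side of the stretch? 99% into the stretch of the path in which the bonds change, the electronic energy at B3LYP-D3(BJ)/def2-SVP in the gas phase stands at 20.8 kcal/mol below the complex of the two partners; C9-C7 is 1.56 Å long (bond order 0.97), N2-C5 is 1.66 Å long (0.88). The point at 99% of that stretch is not the path's end: its energy stands 7.6 kcal/mol above the minimum at the product end of the path. The step carries a -28.4 kcal/mol reaction energy at B3LYP-D3(BJ)/def2-SVP in the gas phase, in electronic energy, between the minima at the two ends of the path.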